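A forecaster handed this step could see the structures, the bonds that change, the level and the medium; it could see no number of the calculation. Drawn with its labels, the reaction is `C=[CH:5][C:7](=O)/[N:6]=[CH:4]\[NH2:9]>>C=[CH:5][C@@H:4]([N:6]=[C:7]=O)[NH2:9]`. On the left, C5 is the inner carbon of a vinyl group and is bonded to the carbonyl carbon C7. C7 is bonded to N6, N6 is doubly bonded to C4, and C4 carries the amino nitrogen N9. On the right, C4 carries C5, N6, N9 and one hydrogen, while N6 and C7 belong to an isocyanate. The drawing therefore asks for two events at carbon: C4-C5 forms and C7-C5 breaks. C7-N6 rises to a double bond, and C4-N6 drops to a single bond. The vinyl carbon C5 thus moves from C7 to C4, across N6.

The forecaster pictured a four-membered cyclic arrangement, with C5 partly bonded to C7 and C4 at once. The forecaster reasoned that a carbon migrating through four centres should pay for binding two partners with poor overlap. It expected the vinyl group to offer only limited help. The forecaster thought that a real driving force toward the product should pull the barrier down somewhat. From these considerations a definite barrier height was expected. The broken and the formed bond would both be carbon-carbon single bonds, and the forecaster reasoned that C5 would be placed roughly symmetrically between C7 and C4. It concluded that the transition state should be central, with both partial bonds stretched to similar lengths. It expected C7-C5 to be marginally the shorter of the two.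

The discussion now turns to the calculation, and first to the shape of the path. The path runs in one stage. The height of that climb needs a convention before it can be stated. Unless something else is named, an energy here is an electronic energy at ωB97M-V/def2-TZVP on geometries from B3LYP-D3(BJ)/def2-SVP in the gas phase, and a barrier is counted from the minimum at the reactant end of the path. In the calculation, on the geometries optimised at B3LYP-D3(BJ)/def2-SVP, the saddle point's and those of the minima on both sides, the barrier in electronic energy above the minimum at the reactant end of the path in the gas phase comes to 70.1 kcal/mol at B3LYP-D3(BJ)/def2-SVP, 69.8 kcal/mol at M06-2X/def2-TZVP and 69.4 kcal/mol at ωB97M-V/def2-TZVP. The blind forecast of 47.0 kcal/mol for the barrier in electronic energy above the minimum at the reactant end of the path at ωB97M-V/def2-TZVP//B3LYP-D3(BJ)/def2-SVP in the gas phase came out 22.4 kcal/mol too low.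

The geometry of the saddle point comes next, one carbon-carbon bond at a time. The forming bond appears in the optimised structure as C4-C5 at 1.98 Å at the transition state, to be set beside C4-C5 at 1.51 Å at the product end of the path. The blind forecast of 2.10 Å for C4-C5 at the transition state came out 0.12 Å too long, which counts as a hit. The breaking bond starts as C7-C5 at 1.49 Å at the reactant end of the path and stands as C7-C5 at 1.85 Å at the transition state. The forecast of 2.00 Å for C7-C5 came out 0.15 Å too long, which counts as a hit.

Lengths alone leave the electronic side of the step open, and two further quantities can be consulted. Charges are IAO charges and bond orders are Wiberg bond orders in the IAO basis, at B3LYP-D3(BJ)/def2-SVP. The computed structure has C4-C5 with a bond order of 0.43 at the transition state and C7-C5 with a bond order of 0.50. The three remaining bonds of the step stand at C7-N6 with a bond order of 1.50, C4-N6 with a bond order of 1.07 and N9-C4 with a bond order of 1.31. Each charge is best read beside the same atom's starting value. For C5 the calculation has a charge of -0.17 e on C5 at the reactant end of the path and a charge of -0.28 e on C5 at the transition state. For C7 the pair is a charge of 0.41 e on C7 at the reactant end of the path and a charge of 0.46 e on C7 at the transition state. For C4 the pair is a charge of 0.18 e on C4 at the reactant end of the path and a charge of 0.23 e on C4 at the transition state.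

What remains is how far the step has come at its summit. C4-C5 has made 43% of its change in bond order, and C7-C5 has made 52% of its change in bond order. Averaged over the pair, the two forming and breaking bonds have made 47% of their change in bond order on average. The calculation also assigns a synchronicity of 0.90 at the transition state. Along the path C7-C5 and C4-C5 change together. The blind forecast that the transition state would be central holds: this is a central transition state.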